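Take the reacting atoms one at a time in `C[C:3](=O)[O:6]/[CH:4]=[N:5]/c1cccc([N+](=O)[O-])c1>>C[C:3](=O)[N:5](c1cccc([N+](=O)[O-])c1)[CH:4]=[O:6]`, and begin with the groups that sit on them. As drawn, from left to right, this step is a Mumm rearrangement. What do you see on the left? C3 is the carbonyl carbon of an acetyl group: it bears a methyl group and a doubly bonded oxygen, and its third bond runs to O6. O6 is a bridging oxygen, singly bonded to C3 on one side and to C4 on the other. C4 carries one hydrogen and a double bond to N5. And N5? It bears a phenyl ring with a nitro group in the meta position, and in the reactant it has no bond to C3. The four reacting atoms form a chain in the order C3, O6, C4, N5, and you can read the ends of that chain as the two atoms that become joined. Which bonds change? N5-C3 forms, a new bond between the nitrogen and the acetyl carbon. O6-C3 breaks. C4-O6 rises to a double bond. C4-N5 drops to a single bond. What is new in the product? N5 now bears three carbons: the acetyl carbon C3, the ring carbon and C4. C4, with its hydrogen, is now a formyl carbon, doubly bonded to O6.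

The two barriers told here count from the reactant at its lowest located minimum; in this class one molecule passes through the saddle point; all at B3LYP-D3(BJ)/def2-SVP in the gas phase, the geometries and harmonic frequencies too. The energy that vibrations keep at absolute zero, the zero-point energy, differs between starting point and saddle point: that difference is added to the electronic barrier. This step has an electronic barrier of 22.2 kcal/mol; with zero-point energy it stands at 21.4 kcal/mol: a correction of -0.8 kcal/mol. 155 steps of the class are counted: their median correction is -0.8 kcal/mol, and four of five run from -1.1 kcal/mol to -0.6 kcal/mol; this step's correction lies inside that range. The class's lesson for a further step: electronic barrier less 0.8 kcal/mol for the barrier with zero-point energy; a margin of 0.3 kcal/mol covered at least four in five counted steps. On this step the rule predicts 21.4 kcal/mol, the calculation finds 21.4 kcal/mol, 0.0 kcal/mol away, inside the margin.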